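The question is where on its path the saddle point of the step `O=[C:9]=[CH:2]Br.CCOC[CH:6]=[O:7]>>CCOC[C@@H:6]1[C@H:2](Br)[C:9](=O)[O:7]1` lies, and where that place stands among the steps of its class.

In `O=[C:9]=[CH:2]Br`, C2 carries a bromine atom and a hydrogen atom and is joined by a double bond to C9. C9 carries a doubly bonded oxygen atom and no other group, so all the substitution of this molecule stands on C2. In `CCOC[CH:6]=[O:7]`, C6 carries a hydrogen atom and a methylene group and is joined by a double bond to O7. That methylene group bears an ethoxy group through the ether oxygen, so the ethoxy group stands on the carbon next to C6. O7 carries no group of its own. The bromine atom therefore sits directly on a reacting atom, while the ether oxygen sits one atom away from a reacting atom. The step drawn here, read from left to right, is a [2+2] cycloaddition of a ketene with a carbonyl compound to a beta-lactone.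

Setting the two sides of the drawing against each other, two bonds form: C2-C6 joins the two carbons that carry the substituents, and C9-O7 joins the ketene carbon to the aldehyde oxygen. C2-C9 drops to a single bond. C6-O7 drops to a single bond. Both of these remain in the product as links of the new ring, so four bonds change in the one step and the two molecules are joined at both ends.

The product `CCOC[C@H:6]1[O:7][C:9](=O)[C@H:2]1Br` holds a four-membered ring of three carbons and one oxygen. Going round it, one meets C6, C2, C9 and O7, and O7 is joined back to C6. C9 keeps its doubly bonded oxygen outside the ring, so a carbonyl group stands between C2 and O7. C2 keeps its bromine atom and its hydrogen atom, and C6 keeps its hydrogen atom and its ethoxymethyl side chain, which is unchanged from end to end. C2 and C6 are now neighbours in the ring, and each bears four different groups. The product is drawn with a defined configuration at both of them.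

Counted from the complex of the two partners, the energies are electronic, at B3LYP-D3(BJ)/def2-SVP in the gas phase; how far a bond has come is measured by the share made of its change in Wiberg bond order from end to end of the path. The barrier comes to 22.4 kcal/mol, the reaction energy to -29.9 kcal/mol. The saddle point has C2-C6 at 2.40 Å (bond order 0.25) and C9-O7 at 1.73 Å (bond order 0.48). There the two forming bonds have come 35% of their way on the mean; in its class, 342 steps computed alike, the median is 34% and eight of ten lie between 29% and 41%: this step lies inside that span. Of these steps the half with a reaction energy of -30.7 kcal/mol or under has its saddle points at a median of 32%, the other half at 36%: 4 points apart, the more downhill half the less far along, but step by step the tie is weak (a correlation of +0.33 between reaction energy and progress; under +0.50): in this class the two halves do not part clearly; this step is of the less downhill half. Three classes computed alike, in the order of their median reaction energies, each with that median and with the median of how far the bonds have come at its saddle points: an epoxidation of an alkene by a peracid (the Prilezhaev reaction), 120 steps: -52.6 kcal/mol, 28%; this step's class, 342 steps: -30.7 kcal/mol, 34%; a loss of dihydrogen from a cyclohexa-1,4-diene to an arene, 45 steps: -3.4 kcal/mol, 47%. On a next step of this step's class allow for 7 points to either side of the class's median: eight of ten or more of its steps lie within that.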